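`C[C:4]([N+](=O)[O-])=[CH2:9].Clc1ccc([C:7](=[O:10])[O:5][OH:3])cc1>>C[C@:4]1([N+](=O)[O-])[CH2:9][O:3]1.Clc1ccc([C:7]([OH:10])=[O:5])cc1`

`C[C:4](Cl)=[CH2:9].Clc1ccc([C:7](=[O:10])[O:5][OH:3])cc1>>C[C@@:4]1(Cl)[CH2:9][O:3]1.Clc1ccc([C:7]([OH:10])=[O:5])cc1`

The pair shown is made of two reactions of a single class: each time, from left to right as drawn, an epoxidation of an alkene by a peracid (the Prilezhaev reaction).

The nitro member and the chloro member share one peracid on the left-hand side and one carboxylic acid on the right-hand side, and the same bonds change in both. In the peracid, a ring carbon carries C7, which bears the carbonyl oxygen O10 and the peroxy chain running through O5 and O3 to H3. Its partner on the left-hand side is an alkene with a double bond between C4 and C9, where C9 is a methylene end and C4 carries a methyl group and the group that varies. The right-hand side of each reaction consists of an epoxide, a three-membered ring of two carbons and one oxygen, and the carboxylic acid. Three bonds stand on the right-hand side that are absent from the left-hand side: C9-O3, C4-O3 and H3-O10. O3-H3 and O3-O5 are gone. C9-C4 drops to a single bond, as does C7-O10, and O5-C7 rises to a double bond. The one changed group is the nitro group of the nitro member, which is a chlorine atom in the chloro member. On the left-hand side it sits on the alkene carbon C4, and on the right-hand side on the same atom, now a ring carbon bonded to O3, so on each side it stands directly on an atom whose bonds change.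

Reactants and products keep the structures optimised at B3LYP-D3(BJ)/def2-SVP, at whichever level their energy is computed; a difference of 1.0 kcal/mol or less is too close to call; above that, the lower reaction energy is the more negative or less positive one; gas phase and electronic energy are common to the four reaction energies; one definition serves both members: right-hand side less left-hand side, taken between the separate, relaxed molecules of the two sides.

At B3LYP-D3(BJ)/def2-SVP the reaction energy of the nitro member is -48.2 kcal/mol and that of the chloro member -49.4 kcal/mol; the chloro member's reaction energy is the lower of the two, by 1.2 kcal/mol.

At B3LYP-D3(BJ)/def2-TZVP, -45.2 kcal/mol is computed as the reaction energy of the nitro member, -46.5 kcal/mol as that of the chloro member; the difference comes to 1.3 kcal/mol, and the lower value belongs to the chloro member.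

The difference, the chloro member's reaction energy less the nitro member's, is itself a reaction energy: that of a formal exchange, the chloro member's reaction run forwards and the nitro member's run backwards.

From B3LYP-D3(BJ)/def2-SVP to B3LYP-D3(BJ)/def2-TZVP, +3.0 kcal/mol is the shift of the nitro member's reaction energy and +2.9 kcal/mol that of the chloro member's; the difference was -1.2 kcal/mol and becomes -1.3 kcal/mol: a change of 0.1 kcal/mol.

From 492 reactions of this class 756 pairs were formed and counted: a pair's difference changes by a median of 0.2 kcal/mol, against 2.8 kcal/mol for a reaction energy alone, both as sizes; in eight pairs out of ten the change is 0.5 kcal/mol or less; a lower member is named at B3LYP-D3(BJ)/def2-SVP in 418 pairs; at B3LYP-D3(BJ)/def2-TZVP that member stays lower in 401, gives way in none, and the call is too close in 17; this pair is one of the pairs counted for the class.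

Given a further pair from this class, the difference at B3LYP-D3(BJ)/def2-SVP serves as the estimate at B3LYP-D3(BJ)/def2-TZVP, to within 0.5 kcal/mol eight times out of ten; of the 418 ranked pairs the ranking survives in 401; a difference changes by 0.2 kcal/mol in the median, a reaction energy on its own shifts by 2.8 kcal/mol: at least twice as much; the counts compare one setting with the other and give no verdict on either level.

Carried over unchanged, this pair's difference would be off by 0.1 kcal/mol, within the 0.5 kcal/mol allowed; the chloro member stays the lower member, at B3LYP-D3(BJ)/def2-SVP and at B3LYP-D3(BJ)/def2-TZVP.

How often such an estimate holds was counted on some computed cases of the class; for further cases it may hold less often.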